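Question: for the rearrangement `C[C:5]([O:2][C@H:4](C(=O)C(F)(F)F)[CH:7]=[CH2:1])=[CH2:8]>>C[C:5](=[O:2])[CH2:8][CH2:1]/[CH:7]=[CH:4]/C(=O)C(F)(F)F`, how high is the barrier at each of four levels of theory when one set of optimised structures is kept throughout?

The bonds change within a ring of six atoms at the saddle point: C1, C7, C4, O2, C5 and C8. In the reactant `C[C:5]([O:2][C@H:4](C(=O)C(F)(F)F)[CH:7]=[CH2:1])=[CH2:8]` these atoms make an open chain. C4 carries the trifluoroacetyl group, the vinyl group C7-C1 and the ether oxygen O2. O2 is bound to C5, which carries a methyl group and the methylene end C8. The two chain ends C8 and C1 are unconnected in the reactant and bonded in the product `C[C:5](=[O:2])[CH2:8][CH2:1]/[CH:7]=[CH:4]/C(=O)C(F)(F)F`. One bond forms and one breaks. C8-C1 is the new bond. O2-C4 breaks. Around the ring the other four bonds change their order. C5-O2 rises to a double bond and becomes the ketone carbonyl. C4-C7 rises to a double bond and becomes the alkene next to the trifluoroacetyl group. C8-C5 drops to a single bond. C7-C1 drops to a single bond. The located transition state has this ring as a boat, with the trifluoroacetyl carbonyl s-cis to the forming C4-C7 double bond.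

Two things are open. How high is the saddle point above the reactant? How does that number differ when the energy is evaluated again at other levels?

As a convention for what comes next, the level is B3LYP-D3(BJ)/def2-SVP in the gas phase and the energies are given in electronic energy, unless something else is named; a barrier is counted from the reactant at its lowest located minimum. For the geometry's own level the result is a 24.8 kcal/mol barrier in electronic energy above the reactant at its lowest located minimum at B3LYP-D3(BJ)/def2-SVP in the gas phase. The energy balance of the step is a reaction energy in electronic energy between the separate, relaxed molecules of the two sides at B3LYP-D3(BJ)/def2-SVP in the gas phase that comes to -26.4 kcal/mol.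

Now the single points, one level after another. The next level gives a 25.3 kcal/mol barrier in electronic energy above the reactant at its lowest located minimum at B3LYP/6-31G(d)//B3LYP-D3(BJ)/def2-SVP in the gas phase. Against the starting value, in electronic energy in the gas phase, the change from B3LYP-D3(BJ)/def2-SVP to B3LYP/6-31G(d)//B3LYP-D3(BJ)/def2-SVP moves the barrier, counted from the reactant at its lowest located minimum, by 0.4 kcal/mol, which counts as about the same. Its energy balance is a reaction energy in electronic energy between the separate, relaxed molecules of the two sides at B3LYP/6-31G(d)//B3LYP-D3(BJ)/def2-SVP in the gas phase that comes to -28.1 kcal/mol.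

With the triple-zeta basis set comes a 23.3 kcal/mol barrier in electronic energy above the reactant at its lowest located minimum at B3LYP-D3(BJ)/def2-TZVP//B3LYP-D3(BJ)/def2-SVP in the gas phase. Here, in electronic energy in the gas phase, the change from B3LYP-D3(BJ)/def2-SVP to B3LYP-D3(BJ)/def2-TZVP//B3LYP-D3(BJ)/def2-SVP lowers the barrier, counted from the reactant at its lowest located minimum, by 1.5 kcal/mol. The two sides of the step are linked by a reaction energy in electronic energy between the separate, relaxed molecules of the two sides at B3LYP-D3(BJ)/def2-TZVP//B3LYP-D3(BJ)/def2-SVP in the gas phase that comes to -27.2 kcal/mol.

The fourth level yields a 34.2 kcal/mol barrier in electronic energy above the reactant at its lowest located minimum at M06-2X/def2-TZVP//B3LYP-D3(BJ)/def2-SVP in the gas phase. With it goes a reaction energy in electronic energy between the separate, relaxed molecules of the two sides at M06-2X/def2-TZVP//B3LYP-D3(BJ)/def2-SVP in the gas phase that comes to -24.0 kcal/mol. For this saddle point, in electronic energy in the gas phase, the change from B3LYP-D3(BJ)/def2-SVP to M06-2X/def2-TZVP//B3LYP-D3(BJ)/def2-SVP raises the barrier, counted from the reactant at its lowest located minimum, by 9.3 kcal/mol.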